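Notes to self, starting from what sits at the reacting atoms. In `C=CC[N+:5](=[CH2:3])[O-:7]`, N5 carries an allyl group and is double-bonded to C3, a bare methylene end with two hydrogens, while O7 is bonded to N5 alone. As drawn, N5 bears the formal positive charge and O7 the formal negative charge. In `O=C1OC[CH:6]=[CH:2]1`, C2 and C6 are the two carbons of the ring double bond, each with one hydrogen. C2 stands next to the lactone carbonyl carbon. C6 stands next to the ring methylene, which is bonded to the ring oxygen. This partner's ring is five-membered. The product as drawn is `C=CC[N:5]1[CH2:3][C@H:6]2COC(=O)[C@H:2]2[O:7]1`. The step drawn here, read from left to right, is a 1,3-dipolar cycloaddition of a nitrone to an alkene.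

Two bonds form: C3-C6 and O7-C2. The methylene end of the nitrone goes onto the alkene carbon next to the ring methylene, and the nitrone oxygen goes onto the alkene carbon next to the carbonyl. C3-N5 drops to a single bond, and C6-C2 drops to a single bond. The allyl group keeps its own double bond, and the lactone carbonyl stays as drawn. New in the product is a ring of N5, C3, C6, C2 and O7, fused to the lactone at C6-C2. Both formal charges are gone, and C6 and C2 are drawn as stereocentres, each still with its hydrogen. At the saddle point the reacting atoms form a ring of five atoms, and the shape is exo.

Electronic energies in the gas phase, barriers from the separated molecules; both levels on geometries from B3LYP-D3(BJ)/def2-SVP. +5.7 kcal/mol: by so much this step's barrier moves from B3LYP-D3(BJ)/def2-SVP, 7.0 kcal/mol, to B3LYP-D3(BJ)/def2-TZVP, 12.7 kcal/mol. In its class, 299 steps computed alike, the same change comes to +5.5 kcal/mol in the median and to between +4.3 kcal/mol and +6.6 kcal/mol in eight of ten: this step lies inside that span. A next step of this class computed alike: its barrier at B3LYP-D3(BJ)/def2-SVP plus the class's median, give or take 1.2 kcal/mol, is what to expect at B3LYP-D3(BJ)/def2-TZVP: it held in eight of ten or more of these steps. Held against this step: the sum, 12.5 kcal/mol, lies 0.2 kcal/mol from the barrier at B3LYP-D3(BJ)/def2-TZVP, 12.7 kcal/mol: inside the allowance.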